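`F[C@H]1Cc2nn(-c3c(Cl)cc(C(F)(F)F)cc3Cl)cc2[C:6]1=[O:3].[RuH:1]1<-2<-3<-4<-5<-6(<-[cH]7[cH]6[c]2(C)[cH]3[cH]5[c]74C(C)C)<-[NH:5](CC[O]1)C`

Around Ru1 sit an aromatic ring carrying a methyl and an isopropyl group, the hydrogen H1, the nitrogen N5 with its hydrogen H5 and a methyl group, and an oxygen tied back to N5 through an ethylene bridge, which closes a chelate ring on the metal. The step is drawn here: `F[C@H]1Cc2nn(-c3c(Cl)cc(C(F)(F)F)cc3Cl)cc2[C:6]1=[O:3].[RuH:1]1<-2<-3<-4<-5<-6(<-[cH]7[cH]6[c]2(C)[cH]3[cH]5[c]74C(C)C)<-[NH:5](CC[O]1)C>>F[C@H]1Cc2nn(-c3c(Cl)cc(C(F)(F)F)cc3Cl)cc2[C@@H:6]1[OH:3].[Ru:1]<-1<-2<-3<-4<-56([O]CC[N:5]6C)<-[c]6([cH]1[cH]2[c]5([cH]3[cH]46)C)C(C)C`. Coordinates and energies are those of the neural network potential OrbMol v2. Arrows in the drawing mark ligand atoms that lend electrons to the metal, and arrows from neighbouring carbons stand for one side-on hold. The ligands of Ru1 at the start include cymene and an amino alkoxide. The partner holds the ketone C6-O3 in a five-membered carbocycle fused to a pyrazole; the ring carbon next to C6 bears a fluorine, and a pyrazole nitrogen bears a dichlorinated phenyl group with a trifluoromethyl substituent. The step is a transfer of two hydrogens, one from ruthenium and one from nitrogen, to a carbonyl group. As the drawing has it, C6-H1 and O3-H5 form, and Ru1-H1 and N5-H5 break. The two drawn molecules lie together as one complex at the start and at the end. In the alcohol C6 is a stereocentre, and the ruthenium fragment keeps its ring ligand, its chelate oxygen and N5, now an amido nitrogen.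

The drawing leaves several matters open. On which side of the ketone does the metal fragment lie? In the arrangement computed, the aromatic ring on C6 points away from the ring ligand of Ru1. Does the path pause anywhere on its way to the alcohol? The path runs through to the alcohol, and it is less sure that no ion pair, with the hydride alone moved, lies on the way behind a saddle point of its own. Which hydrogen is in motion at the top of the path?

Bond lengths at the start and the end are left out, as too few were checked. At the saddle point C6-H1 is 1.46 Å, and at the saddle point Ru1-H1 measures 1.71 Å. The angle Ru1-H1-C6 measures 150° at the saddle. For the other hydrogen the figures run as follows: at the transition state N5-H5 reads 1.04 Å, and O3-H5 measures 1.72 Å in the transition state. The angle N5-H5-O3 is 160° in the transition state. O3-C6 is 1.26 Å at the saddle point, and at the saddle point Ru1-N5 comes to 2.15 Å. The saddle point belongs to the move of the hydride, with the proton still on nitrogen.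

OrbMol v2 imitates ωB97M-V/def2-TZVPD, and a small network taught at this level on similar steps corrected its electronic energies. Electronic energies contain no zero-point energy, and a hydrogen moves in this step. Values are gas-phase electronic energy, measured from the first minimum. The path passes over a saddle point 17.4 kcal/mol above the start. The start is one located arrangement of the partners, in one conformer, which need not be the lowest. The end lies 2.4 kcal/mol above the start, and the alcohol complex faces a return barrier of 15.0 kcal/mol. The remaining steps of the cycle were not calculated.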